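`CO/[CH:6]=[CH:9]/[CH:2]=[CH:7]/C.C[CH:5]=[O:1]>>CO[C@@H:6]1[CH:9]=[CH:2][C@H:7](C)[C@@H:5](C)[O:1]1`

`CO/[CH:6]=[CH:9]/[CH:2]=[CH:7]/C.FC(F)(F)[CH:5]=[O:1]>>CO[C@@H:6]1[CH:9]=[CH:2][C@H:7](C)[C@@H:5](C(F)(F)F)[O:1]1`

The two reactions shown share their class: either one, taken from left to right as drawn, is a hetero-Diels-Alder reaction of a diene with a heterodienophile.

Both reactions start from the same diene: a four-carbon chain C6, C9, C2, C7, with double bonds between C6 and C9 and between C2 and C7, a methoxy group on C6 and a methyl group on C7. Its partner on the left-hand side is an aldehyde, with a double bond between C5 and O1 and a hydrogen on C5. In the methyl member the aldehyde carries a methyl group on C5; in the trifluoromethyl member it carries a trifluoromethyl group there. That is the one group changed between the members. On the right-hand side of each reaction stands a single molecule, a six-membered ring of O1, C5, C7, C2, C9 and C6. Two bonds are new there: C7-C5 forms and C6-O1 forms. C9-C6 drops to a single bond, C7-C2 drops to a single bond, and C5-O1 drops to a single bond. C2-C9 rises to a double bond. The changed group sits on C5 on both sides, directly on an atom whose bonds change; in the ring, C5 stands between O1 and C7.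

For both members the reaction energy is taken between the separate, relaxed molecules of the two sides, right-hand side less left-hand side; the four reaction energies are electronic energies, computed at B3LYP-D3(BJ)/def2-SVP; reactants and products keep their gas-phase structures, and the solvent model is applied to these in a single-point calculation; two reaction energies within 1.0 kcal/mol of each other are too close to call; otherwise the more negative one is named as the lower.

In the gas phase the reaction energy of the methyl member is -26.4 kcal/mol and that of the trifluoromethyl member -36.6 kcal/mol: the trifluoromethyl member is lower in reaction energy by 10.2 kcal/mol.

In a conductor-like polarizable continuum model of acetonitrile the methyl member shows a reaction energy of -23.1 kcal/mol, the trifluoromethyl member one of -34.5 kcal/mol, so that the trifluoromethyl member lies 11.4 kcal/mol lower.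

Subtracting the methyl member's reaction energy from the trifluoromethyl member's gives the energy of a formal exchange: the trifluoromethyl member's reaction forwards, the methyl member's backwards.

Between the gas phase and the conductor-like model of acetonitrile the shifts in reaction energy are +3.3 kcal/mol for the methyl member, +2.1 kcal/mol for the trifluoromethyl member; the difference between the two changes by 1.2 kcal/mol, from -10.2 kcal/mol to -11.4 kcal/mol.

Within the class (479 counted pairs from 470 reactions), 0.6 kcal/mol is the median size of a difference's change, 2.1 kcal/mol that of a reaction energy's shift; in eight pairs out of ten the change is 1.3 kcal/mol or less; for the 337 pairs that can be ranked in the gas phase, the ranking in the conductor-like model of acetonitrile is the same in 318, reversed in 1 and too close to call in 18; this pair is part of that count.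

If the pair is a new one of this class, take the difference in the conductor-like model of acetonitrile to be its value in the gas phase: within 1.3 kcal/mol of that value eight times out of ten; of the 337 ranked pairs the ranking survives in 318; one reaction energy alone shifts by 2.1 kcal/mol in the median, at least double the 0.6 kcal/mol of a difference; whether the continuum model is right in itself, these counts do not say.

The rule, applied to this pair, misses by 1.2 kcal/mol, within the 1.3 kcal/mol allowed; the ranking is the same both times: the trifluoromethyl member lies lower in the gas phase and in the conductor-like model of acetonitrile.

How often such an estimate holds was counted on some computed cases of the class; for further cases it may hold less often.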